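How high is the barrier of the step `FC(F)(F)[C:5]([CH:9]=[CH2:4])=[CH2:3].c1coc(C[CH:1]=[O:6])c1>>FC(F)(F)[C:5]1=[CH:9][CH2:4][O:6][C@@H:1](Cc2ccco2)[CH2:3]1`, and what does that number depend on?

The trifluoromethyl group sits on C5, which is bonded to C3 and C9, while C3 and C4 are the two methylene ends of the diene. On the other partner, C1 carries the furylmethyl group and is double-bonded to O6. Two bonds form, C3-C1 and C4-O6, and the product holds a ring of six atoms that includes O6. C5-C9 rises to a double bond, C3-C5 drops to a single bond, C9-C4 drops to a single bond and C1-O6 drops to a single bond.

The step drawn here, read from left to right, is a hetero-Diels-Alder reaction of a diene with a heterodienophile.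

The forecaster reasoned that the trifluoromethyl group would make the diene a poor donor toward an electron-poor carbonyl. The forecaster expected a weak electronic match, and it reasoned that the barrier should stand above that of an ordinary all-carbon cycloaddition. The forecaster reasoned that two sigma bonds gained for two pi bonds should release energy. It judged that the stronger carbonyl pi bond should keep that release below the all-carbon case.

What follows is electronic energy at ωB97M-V/def2-TZVP on geometries from B3LYP-D3(BJ)/def2-SVP in the gas phase, with each barrier counted from the separated molecules, wherever nothing else is named.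

The exo transition state, whose reacting atoms form a ring of six, carries a 24.0 kcal/mol barrier at ωB97M-V/def2-TZVP//B3LYP-D3(BJ)/def2-SVP in the gas phase, in electronic energy, above the separated molecules. As for this barrier, the blind forecast of 32.0 kcal/mol for the barrier in electronic energy above the separated molecules at ωB97M-V/def2-TZVP//B3LYP-D3(BJ)/def2-SVP in the gas phase was 8.0 kcal/mol too high.

The same saddle point can be quoted in other kinds of energy. The vibrational ground state brings a 26.0 kcal/mol barrier at ωB97M-V/def2-TZVP//B3LYP-D3(BJ)/def2-SVP in the gas phase, in electronic energy with zero-point energy, above the separated molecules. Thermal terms lead on to a 25.2 kcal/mol barrier at ωB97M-V/def2-TZVP//B3LYP-D3(BJ)/def2-SVP in the gas phase, in enthalpy, above the separated molecules.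

The free energy of activation is the difference in Gibbs free energy between the transition state and the separated molecules at a given temperature and standard state.

Its plain form appears as a 38.9 kcal/mol barrier at ωB97M-V/def2-TZVP//B3LYP-D3(BJ)/def2-SVP in the gas phase, in free energy (harmonic, 1 atm), above the separated molecules. A separate treatment of the soft vibrations brings a 40.3 kcal/mol barrier at ωB97M-V/def2-TZVP//B3LYP-D3(BJ)/def2-SVP in the gas phase, in free energy (low modes after Grimme, 1 atm), above the separated molecules. A change of standard state then gives a 37.0 kcal/mol barrier at ωB97M-V/def2-TZVP//B3LYP-D3(BJ)/def2-SVP in the gas phase, in free energy (harmonic, 1 M), above the separated molecules. The same change applied to the treatment of the soft vibrations gives a 38.4 kcal/mol barrier at ωB97M-V/def2-TZVP//B3LYP-D3(BJ)/def2-SVP in the gas phase, in free energy (low modes after Grimme, 1 M), above the separated molecules.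

Turning to the level of theory, the barrier in electronic energy above the separated molecules in the gas phase, always with the saddle point and the minima on both sides as optimised at B3LYP-D3(BJ)/def2-SVP, comes to 17.8 kcal/mol at B3LYP-D3(BJ)/def2-SVP, 26.0 kcal/mol at B3LYP/6-31G(d), 17.0 kcal/mol at B3LYP-D3(BJ)/6-31G(d), 23.3 kcal/mol at ωB97X-D/6-311+G(d,p) and 24.0 kcal/mol at ωB97M-V/def2-TZVP. Seen from the level of the geometry, going from B3LYP-D3(BJ)/def2-SVP to B3LYP/6-31G(d)//B3LYP-D3(BJ)/def2-SVP, in electronic energy in the gas phase, raises the barrier, counted from the separated molecules, by 8.2 kcal/mol. With dispersion included in that small basis, going from B3LYP-D3(BJ)/def2-SVP to B3LYP-D3(BJ)/6-31G(d)//B3LYP-D3(BJ)/def2-SVP, in electronic energy in the gas phase, moves the barrier, counted from the separated molecules, by 0.8 kcal/mol: the two values count as about the same. For the range-separated functional, going from B3LYP-D3(BJ)/def2-SVP to ωB97X-D/6-311+G(d,p)//B3LYP-D3(BJ)/def2-SVP, in electronic energy in the gas phase, raises the barrier, counted from the separated molecules, by 5.5 kcal/mol.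

The path closes with a reaction energy of -26.3 kcal/mol at ωB97M-V/def2-TZVP//B3LYP-D3(BJ)/def2-SVP in the gas phase, in electronic energy, between the minima at the two ends of the path. The geometry's own level has a reaction energy of -24.3 kcal/mol at B3LYP-D3(BJ)/def2-SVP in the gas phase, in electronic energy, between the minima at the two ends of the path. The separate molecules have a reaction energy of -33.0 kcal/mol at ωB97M-V/def2-TZVP//B3LYP-D3(BJ)/def2-SVP in the gas phase, in electronic energy, between the separate, relaxed molecules of the two sides. The blind forecast of -20.0 kcal/mol for the reaction energy in electronic energy between the separate, relaxed molecules of the two sides at ωB97M-V/def2-TZVP//B3LYP-D3(BJ)/def2-SVP in the gas phase was 13.0 kcal/mol too high.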